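`[CH:8]#[N+:7][S-:9].O=C(C1CC1)[CH:5]=[CH2:2]`

Two bonds have to be made, C8-C5 and S9-C2, and two others have to give up one bond order each, C8-N7 and C5-C2, in the reaction `[CH:8]#[N+:7][S-:9].O=C(C1CC1)[CH:5]=[CH2:2]>>O=C(C1CC1)[C@@H:5]1[CH:8]=[N:7][S:9][CH2:2]1`. The step drawn here, read from left to right, is a 1,3-dipolar cycloaddition of a nitrile sulfide to an alkene. The nitrile sulfide `[CH:8]#[N+:7][S-:9]` is a chain of three heavy atoms. C8 is its carbon end: it carries one hydrogen and is joined to N7 by a triple bond. N7 stands in the middle with a formal positive charge, and S9 at the other end carries a formal negative charge and has no further substituent. The alkene `O=C(C1CC1)[CH:5]=[CH2:2]` is a ketone with a vinyl group on one side of the carbonyl and a cyclopropyl group on the other. Its double bond runs between C5 and C2. C5 is the internal carbon, with one hydrogen and the carbonyl carbon attached; C2 is the methylene end, with two hydrogens. The carbonyl and the cyclopropyl group stay as drawn on both sides of the arrow. C8 attaches to C5, the alkene carbon that bears the ketone, and S9 attaches to C2. C8-N7 drops to a double bond and C5-C2 drops to a single bond. The product `O=C(C1CC1)[C@@H:5]1[CH:8]=[N:7][S:9][CH2:2]1` holds a new five-membered ring of three carbons, one nitrogen and one sulfur, and its formal charges are gone. C8 keeps its hydrogen and is now doubly bonded to N7, S9 bears N7 and C2, C2 keeps its two hydrogens, and C5 is a stereocentre, drawn with one configuration, bearing its hydrogen and the ketone. Electronic energies in the gas phase, barriers from the complex of the two partners; both levels on geometries from B3LYP-D3(BJ)/def2-SVP. Counted from the separated molecules this step's barrier at B3LYP-D3(BJ)/def2-SVP is 0.7 kcal/mol: the two first bind to a complex 5.8 kcal/mol below them, and it is from that complex that the climb to the saddle point starts; so the barriers here count from it. The depth of the complex is no sharp number here: in a double-zeta basis close partners borrow each other's basis functions, and that lowers both the complex and the transition state by a few kcal/mol against the separated molecules. +0.4 kcal/mol: by so much this step's barrier moves from B3LYP-D3(BJ)/def2-SVP, 6.5 kcal/mol, to B3LYP-D3(BJ)/def2-TZVP, 6.9 kcal/mol. Of its class 667 steps are computed alike: for them that move has a median of +0.7 kcal/mol, and eight of ten lie between +0.1 kcal/mol and +1.1 kcal/mol: this step lies inside that span. In eight of ten or more of these steps the class's median, added to the barrier at B3LYP-D3(BJ)/def2-SVP, gave the barrier at B3LYP-D3(BJ)/def2-TZVP to within 0.6 kcal/mol: on a next step of the class computed alike allow for that much. For this step too the sum came within the allowance: 7.2 kcal/mol, 0.3 kcal/mol from its barrier at B3LYP-D3(BJ)/def2-TZVP; without the median added the miss is 0.4 kcal/mol; this step is one of the 667 steps counted.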